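`C[C:2](/[CH:5]=[C:8](/c1cccc(F)c1)[CH:1]=[CH2:4])=[C:7]=O`

Look with me at six bonds, C7-C4, C2-C5, C8-C1, C7-C2, C5-C8 and C1-C4, in this reaction: `C[C:2](/[CH:5]=[C:8](/c1cccc(F)c1)[CH:1]=[CH2:4])=[C:7]=O>>C[C:2]1=[CH:5][C:8](c2cccc(F)c2)=[CH:1][CH2:4][C:7]1=O`. As drawn, from left to right, this step is a six-electron ring closure of a dienylketene to a cyclohexa-2,4-dienone.

What do you have on the left? You have an open chain of six carbons, running C7, C2, C5, C8, C1, C4. C7 is the ketene carbon: it carries the oxygen by a double bond and has a second double bond to C2. C2 bears a methyl group and is singly bonded to C5. C5 carries one hydrogen and a double bond to C8. C8 bears the meta-fluorophenyl group and is singly bonded to C1. C1 carries one hydrogen and a double bond to C4, a methylene end.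

Which bond has to be made? C7-C4 forms, and it joins the two ends of that chain. Which has to be broken? None of the six breaks outright, and nothing leaves the molecule. What happens to the other five, then? You can read them off the drawing. C2-C5 rises to a double bond, and C8-C1 rises to a double bond. C7-C2 drops to a single bond, C5-C8 drops to a single bond, and C1-C4 drops to a single bond.

And what is new on the right? You now see a ring of six carbon atoms, and in it C7 is a ketone carbon bonded to C4, a methylene group.

Both barriers are electronic energies in the gas phase, counted from the minimum at the reactant end of the path, on geometries from B3LYP-D3(BJ)/def2-SVP. Between B3LYP-D3(BJ)/def2-SVP and B3LYP-D3(BJ)/def2-TZVP this step's barrier moves by +1.0 kcal/mol: from 6.3 kcal/mol to 7.3 kcal/mol. The 53 steps of its class computed alike show +1.0 kcal/mol in the median for that change, eight of ten between +0.9 kcal/mol and +1.2 kcal/mol: this step lies inside that span. For a next step of this class computed alike: add the class's median to the barrier at B3LYP-D3(BJ)/def2-SVP and allow for 0.2 kcal/mol: in eight of ten or more of these steps the sum lay that near the barrier at B3LYP-D3(BJ)/def2-TZVP. For this step the sum is 7.3 kcal/mol and the barrier at B3LYP-D3(BJ)/def2-TZVP 7.3 kcal/mol: 0.0 kcal/mol apart, within the allowance; taken as it is, the barrier at B3LYP-D3(BJ)/def2-SVP misses that at B3LYP-D3(BJ)/def2-TZVP by 1.0 kcal/mol; this step is itself among the 53 steps counted.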